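Which bonds have to be made and which undone is read from the labelled reaction `F[C:6](=[CH2:8])[CH:5]=[O:9].CO[C:1](OC)=[CH2:7]>>CO[C:1]1(OC)[CH2:8][C:6](F)=[CH:5][O:9][CH2:7]1`. The step drawn here, read from left to right, is a hetero-Diels-Alder reaction of a heterodiene with an alkene. The heterodiene `[CH2:8]=[C:6](F)[CH:5]=[O:9]` is a chain of four heavy atoms: the methylene end C8 is double-bonded to C6, C6 is singly bonded to C5, and C5 is double-bonded to the aldehyde oxygen O9. C6 carries a fluorine atom and C5 a hydrogen. The alkene `[CH2:7]=[C:1](OC)OC` has a methylene end C7 double-bonded to C1, and C1 carries two methoxy groups. Two new bonds form: C8-C1 joins the methylene end of the heterodiene to the methoxy-bearing carbon of the alkene, and O9-C7 joins the aldehyde oxygen to the methylene end of the alkene. No pair of bonded atoms comes apart. C8-C6, C5-O9 and C1-C7 each drop to a single bond, and C6-C5 rises to a double bond. The product `CO[C:1]1(OC)[CH2:7][O:9][CH:5]=[C:6](F)[CH2:8]1` is a six-membered ring of five carbons and one oxygen, in which O9 stands between C5 and C7, and C1 stands between C8 and C7. Electronic energies in the gas phase are used throughout; reaction energies are differences between the separate, relaxed molecules of the two sides; the two levels differ in how the energy is computed, not in the structures: the geometries are those of B3LYP-D3(BJ)/def2-SVP. At B3LYP/def2-SVP this step's reaction energy is -19.7 kcal/mol; at B3LYP-D3(BJ)/def2-SVP it is -27.1 kcal/mol; that is a shift of -7.4 kcal/mol. Over 174 counted steps of this class, the median shift is -6.8 kcal/mol, with eight of ten between -8.8 kcal/mol and -5.6 kcal/mol; this step, one of those counted, lies inside that span. On a further step of the class, the reaction energy at B3LYP-D3(BJ)/def2-SVP is estimated as the one at B3LYP/def2-SVP less 6.8 kcal/mol, allowing 2.0 kcal/mol (how far that span reaches from its median); what the margin covers is the shift's spread among the counted steps, not the error of either level. For this step the rule yields -19.7 kcal/mol less 6.8 kcal/mol, that is -26.5 kcal/mol; at B3LYP-D3(BJ)/def2-SVP the calculation gives -27.1 kcal/mol, 0.6 kcal/mol away, inside the margin.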